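`C[B:2](C)[C@H:3]1[CH:7]=[CH:5][CH:6]=[C:8]1Br>>C[B:2](C)[C@@H:7]1[CH:3]=[C:8](Br)[CH:6]=[CH:5]1`

`C[B:2](C)[C@@H:3]1[CH:7]=[CH:5][CH:6]=[C:8]1C(F)F>>C[B:2](C)[C@H:7]1[CH:3]=[C:8](C(F)F)[CH:6]=[CH:5]1`

The two reactions shown share their class: either one, taken from left to right as drawn, is a [1,5]-sigmatropic shift of a boryl group around a cyclopentadiene ring.

The bromo member carries a bromine atom on C8, and the difluoromethyl member carries a difluoromethyl group on that atom; this is the single change between the two structures. On the left-hand side of each reaction stands a cyclopentadiene with a dimethylboryl group on C3, a ring carbon that also bears a hydrogen and is bonded to C7 and C8. On the right-hand side stands its isomer, with the dimethylboryl group and a hydrogen on C7. The right-hand side has the new bond B2-C7, and B2-C3 is lost. In the ring, C3-C8 rises to a double bond and C5-C6 rises to a double bond; C7-C5 drops to a single bond and C6-C8 drops to a single bond. The changed group is attached to C8 on both sides, and C8 is an end of C3-C8 and of C6-C8: the group stands on an atom whose ring bonds change. It also stands next to C3, the carbon that holds boron on the left-hand side, and is separated by C3 from C7, the carbon that holds boron on the right-hand side.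

A difference of 1.0 kcal/mol or less is too close to call; above that, the lower reaction energy is the more negative or less positive one; what is compared throughout is the reaction energy at B3LYP-D3(BJ)/def2-SVP in the gas phase; for both members the reaction energy is taken between the reactant and the product, each at its lowest located minimum, right-hand side less left-hand side; the structures of reactants and products were optimised once, at B3LYP-D3(BJ)/def2-SVP, and their harmonic frequencies come from that level too; the zero-point-corrected energy of a molecule is its electronic energy together with what its harmonic vibrations hold at absolute zero. For the reaction energy in electronic energy the calculation returns 1.3 kcal/mol for the bromo member and 3.0 kcal/mol for the difluoromethyl member; the two differ by 1.7 kcal/mol, with the bromo member the lower. The bromo member's reaction energy in the zero-point-corrected energy amounts to 1.2 kcal/mol, the difluoromethyl member's to 3.1 kcal/mol; the bromo member's reaction energy is the lower of the two, by 1.9 kcal/mol. The difference, the difluoromethyl member's reaction energy less the bromo member's, is itself a reaction energy: that of a formal exchange, the difluoromethyl member's reaction run forwards and the bromo member's run backwards. From electronic energy to the zero-point-corrected energy, -0.1 kcal/mol is the shift of the bromo member's reaction energy and +0.1 kcal/mol that of the difluoromethyl member's; that takes the difference from +1.7 kcal/mol to +1.9 kcal/mol: a change of 0.2 kcal/mol. From 50 reactions of this class 65 pairs were formed and counted: the median shift of a reaction energy is 0.1 kcal/mol in size, the median change of a difference 0.1 kcal/mol; eight in ten differences change by 0.3 kcal/mol or less; of 47 pairs with a lower member in electronic energy, that member is still the lower in the zero-point-corrected energy in 47, the other one in none, and the call is too close in none; this pair was itself counted. For a pair of the class that was not counted, estimate the difference in the zero-point-corrected energy by the one in electronic energy; eight times out of ten the two lie within 0.3 kcal/mol; of the 47 ranked pairs the ranking survives in 47; single reaction energies are shifted no more than differences in this class: 0.1 kcal/mol against 0.1 kcal/mol in the median; what is measured is the change of the kind of energy, not the error of the harmonic treatment. Held against that rule, this pair's difference changes by 0.2 kcal/mol, within the rule's 0.3 kcal/mol; the ranking is the same both times: the bromo member lies lower in electronic energy and in the zero-point-corrected energy.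

How often such an estimate holds was counted on some computed cases of the class; for further cases it may hold less often.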